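What do the drawn structures tell before any energy is known? In `CC[C:1](C)=[N+:8]=[N-:7]` the carbon C1 carries an ethyl and a methyl group and is joined to N8, which bears the formal positive charge, with the formally negative N7 at the end of the chain. In `C[Se][CH:5]=[CH2:6]` the carbon C5 carries the methylseleno group, and C6 is a plain methylene end. The product `CC[C@:1]1(C)[N:8]=[N:7][C@H:5]([Se]C)[CH2:6]1` is a ring of five atoms. To reach it, C1-C6 forms and N7-C5 forms in the same step.

How high would one set the climb from the drawings alone? The forecaster reasoned that the selenium lone pair feeds the double bond and that the two partners would therefore pair poorly in electronic terms. It reasoned further that the two alkyl groups on C1 should hamper the approach to C6, so the barrier was expected somewhat above the low end of what cycloadditions of this sort show. For the reaction energy the forecaster argued that two new single bonds should outweigh the pi bonds given up. It thought that the ring and the fully substituted carbon would take back a part of that release.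

A barrier means nothing until its convention is fixed: barriers are counted from the separated molecules; unless something else is named they are given in electronic energy, in the gas phase, at ωB97M-V/def2-TZVP//B3LYP-D3(BJ)/def2-SVP. The saddle point then stands as a 10.5 kcal/mol barrier in electronic energy above the separated molecules at ωB97M-V/def2-TZVP//B3LYP-D3(BJ)/def2-SVP in the gas phase. On the height of the climb, the blind forecast of 14.0 kcal/mol for the barrier in electronic energy above the separated molecules at ωB97M-V/def2-TZVP//B3LYP-D3(BJ)/def2-SVP in the gas phase lies 3.5 kcal/mol over the calculated value. The two sides of the equation are separated by a reaction energy in electronic energy between the separate, relaxed molecules of the two sides at ωB97M-V/def2-TZVP//B3LYP-D3(BJ)/def2-SVP in the gas phase that comes to -43.4 kcal/mol. The blind forecast of -35.0 kcal/mol for the reaction energy in electronic energy between the separate, relaxed molecules of the two sides at ωB97M-V/def2-TZVP//B3LYP-D3(BJ)/def2-SVP in the gas phase lies 8.4 kcal/mol over the calculated value.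

Is the electronic number the one to quote? Zero-point energy is the vibrational energy that a molecule keeps even in its lowest state. With it included one finds an 11.8 kcal/mol barrier in electronic energy with zero-point energy above the separated molecules at ωB97M-V/def2-TZVP//B3LYP-D3(BJ)/def2-SVP in the gas phase. Next comes an 11.2 kcal/mol barrier in enthalpy above the separated molecules at ωB97M-V/def2-TZVP//B3LYP-D3(BJ)/def2-SVP in the gas phase. What does the free energy do? The harmonic treatment yields a 25.0 kcal/mol barrier in free energy (harmonic, 1 atm) above the separated molecules at ωB97M-V/def2-TZVP//B3LYP-D3(BJ)/def2-SVP in the gas phase, and treating the low modes differently gives a 25.6 kcal/mol barrier in free energy (low modes after Grimme, 1 atm) above the separated molecules at ωB97M-V/def2-TZVP//B3LYP-D3(BJ)/def2-SVP in the gas phase. Changing the standard state as well leaves a 23.7 kcal/mol barrier in free energy (low modes after Grimme, 1 M) above the separated molecules at ωB97M-V/def2-TZVP//B3LYP-D3(BJ)/def2-SVP in the gas phase.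

How does the number depend on the functional? With the structures kept fixed, on the geometries optimised at B3LYP-D3(BJ)/def2-SVP, the saddle point's and those of the minima on both sides, the barrier in electronic energy above the separated molecules in the gas phase comes to 7.1 kcal/mol at B3LYP-D3(BJ)/def2-SVP, 12.4 kcal/mol at M06-2X/def2-TZVP, 6.6 kcal/mol at PBE0-D3(BJ)/def2-SVP, 8.6 kcal/mol at PBE0-D3(BJ)/def2-TZVP and 10.5 kcal/mol at ωB97M-V/def2-TZVP. As for one of these against the geometry's own level, set against B3LYP-D3(BJ)/def2-SVP, M06-2X/def2-TZVP//B3LYP-D3(BJ)/def2-SVP raises the barrier, counted from the separated molecules, by 5.2 kcal/mol, both in electronic energy in the gas phase. And a surrounding medium? For the polar case, going from the gas phase to a conductor-like polarizable continuum model of acetonitrile at B3LYP-D3(BJ)/def2-SVP, in electronic energy, raises the barrier, counted from the separated molecules, by 1.2 kcal/mol. With the other model of that solvent, going from the gas phase to the SMD (solvation model based on density) continuum model of acetonitrile at B3LYP-D3(BJ)/def2-SVP, in electronic energy, moves the barrier, counted from the separated molecules, by 0.5 kcal/mol, which counts as about the same.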